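How far along its path does the saddle point of this step lie, how does that go with the reaction energy, and does this step go with its class?

The path starts at the reactant end, before any bond has started to change, with the left side of `C[C:3]1=[CH:7][CH2:6][C:9](c2cccc(F)c2)=[CH:11][CH2:1]1>>C[c:3]1[cH:7][cH:6][c:9](-c2cccc(F)c2)[cH:11][cH:1]1.[H][H]`. As drawn, from left to right, this step is a loss of dihydrogen from a cyclohexa-1,4-diene to an arene.

The reactant `C[C:3]1=[CH:7][CH2:6][C:9](c2cccc(F)c2)=[CH:11][CH2:1]1` is a six-membered carbon ring with two substituents. Going round the ring from the carbon that bears the methyl group gives C3, C7, C6, C9, C11 and C1, and then C3 again. C3 carries the methyl group and is double-bonded to C7, which carries one hydrogen. C9 carries the fluorophenyl group and is double-bonded to C11, which also carries one hydrogen. Between these two double bonds stand two methylene carbons, C6 and C1, each with two hydrogens. C6 links C7 to C9, and C1 links C11 to C3. The named hydrogens are H6 on C6 and H1 on C1, and the other hydrogen on each of these carbons stays in place. C6 and C1 stand across the ring from each other, as do C3 and C9.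

The substituent on C9 is a phenyl ring, with a fluorine atom at a meta position to the link between the two rings. Neither substituent stands on a carbon that gives up hydrogen. Each methylene carbon has one substituted neighbour and one neighbour bearing hydrogen: C1 has the methyl-bearing C3 and C11 as neighbours, and C6 has the fluorophenyl-bearing C9 and C7.

Two bonds break in this step, H6-C6 and C1-H1, and one new bond forms, H6-H1. The two named hydrogens leave from opposite sides of the ring and join as dihydrogen, `[H][H]`. The carbon frame stays whole, and the other product is the arene `C[c:3]1[cH:7][cH:6][c:9](-c2cccc(F)c2)[cH:11][cH:1]1`, with the methyl group and the fluorophenyl group across the ring from each other. The four ring bonds C6-C7, C6-C9, C3-C1 and C1-C11, single as drawn in the reactant, gain double-bond character. C7-C3 and C11-C9, double as drawn in the reactant, become ring bonds of the arene, where all six ring bonds are drawn alike.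

At B3LYP-D3(BJ)/def2-SVP in the gas phase: electronic energies, counted from the minimum at the reactant end of the path; a bond's progress is the share made of its change in Wiberg bond order between the path's two ends. 46.4 kcal/mol up to the saddle point, -1.6 kcal/mol from end to end of the path. The saddle point in numbers: H6-H1 1.03 Å (bond order 0.43), H6-C6 1.50 Å (bond order 0.46) and C1-H1 1.51 Å (bond order 0.46). 48%: so far, on the mean, the three forming and breaking bonds have come at the saddle point; over 45 steps of the class, computed alike, the median is 47%, and the middle eight tenths run from 46% to 48%: this step lies at the upper edge of that span, within a point of its end. These steps split at their median reaction energy, -3.4 kcal/mol: the more downhill half has its saddle points at a median of 46%, the other half at 48%: in this class the bonds have come less far at the saddle points of the more downhill steps; this step is of the less downhill half. Its class beside two others computed alike, in the order of their median reaction energies; each gives that median and the median of how far the bonds have come at the saddle points: a 1,3-dipolar cycloaddition of a diazo compound to an alkyne, 233 steps: -44.0 kcal/mol, 27%; a [2+2] cycloaddition of a ketene with a carbonyl compound to a beta-lactone, 342 steps: -30.7 kcal/mol, 34%; this step's class, 45 steps: -3.4 kcal/mol, 47%. On a next step of this step's class allow for one point to either side of the class's median: eight of ten or more of its steps lie within that; less far the more downhill that next step is.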